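The two reactions are `CC(C)(C[CH2:7]C)[CH:1]=[O:8]>>CC1(C)C[CH:7](C)[CH:1]1[OH:8]` and `CC(C)(C[CH:7](C)N)[CH:1]=[O:8]>>CC1(C)C[C:7](C)(N)[CH:1]1[OH:8]`. In each, an aldehyde carbon C1 carries the carbonyl oxygen O8 and is attached to a carbon that bears two methyl groups. A methylene group links that carbon to C7, which carries a methyl group and the hydrogen H7. As drawn, C7-C1 forms and a cyclobutanol ring of four atoms closes. In the same step O8-H7 forms, C7-H7 breaks, and C1-O8 drops to a single bond. The single change between the members sits on C7 itself, an atom that takes part in two of the changing bonds: where the hydrogen member `CCCC(C)(C)C=O` has a second hydrogen, the amino member `CC(N)CC(C)(C)C=O` has an amino group.

From the structures alone, the forecaster reasoned that H7 would leave C7 with the character of a hydride. It reasoned that C7 would then be short of electrons while its bond to C1 was still incomplete. The forecaster expected the lone pair of the amino nitrogen to weaken the bond to H7 and to steady the positive charge on C7. Against this, the forecaster thought that a carbon with four substituents would be compressed in the small ring. The forecaster judged that the electronic help would outweigh the compression, and it expected the amino member to have the lower barrier by a clear margin.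

On conventions, what follows is electronic energy at ωB97M-V/def2-TZVP on geometries from B3LYP-D3(BJ)/def2-SVP in the gas phase wherever nothing else is named, with each barrier counted from the minimum at the reactant end of the path. As to which member it is, the blind forecast that the amino member would have the lower barrier holds: the barrier in electronic energy above the minimum at the reactant end of the path at ωB97M-V/def2-TZVP//B3LYP-D3(BJ)/def2-SVP in the gas phase for the amino member, 82.4 kcal/mol, is lower than that for the hydrogen member, 85.3 kcal/mol. Concerning the size of the gap, the blind forecast of 5.0 kcal/mol for the gap by which the amino member would lie below the other, both barriers taken in electronic energy above the minimum at the reactant end of the path at ωB97M-V/def2-TZVP//B3LYP-D3(BJ)/def2-SVP in the gas phase, came out 2.1 kcal/mol too large. Stated from one member to the other, the barrier in electronic energy above the minimum at the reactant end of the path at ωB97M-V/def2-TZVP//B3LYP-D3(BJ)/def2-SVP in the gas phase of the amino member lies 2.9 kcal/mol below that of the hydrogen member.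

The reacting atoms form a ring of four atoms at each transition state. The substituent stands on C7, and the bond to ask about next is C7-H7. In the optimised saddle points, C7-H7 at the transition state of the amino member, 1.53 Å, is longer than that bond at the transition state of the hydrogen member, 1.49 Å. The other bond at C7 is the ring-closing one, and here C7-C1 at the transition state of the amino member, 1.97 Å, is longer than that bond at the transition state of the hydrogen member, 1.91 Å. For how far each bond has changed, the bond orders are of Wiberg's kind, in the IAO basis, at B3LYP-D3(BJ)/def2-SVP. By that count, at the transition state of the hydrogen member, C7-C1 is less advanced than C7-H7, and at the transition state of the hydrogen member, C7-H7 is further along than O8-H7. With the amino group in place, C7-H7 is further along than C7-C1 at the transition state of the amino member, and C7-H7 is further along than O8-H7 at the transition state of the amino member. Set side by side, the two members are about the same in the O8-H7 distance, the share of its change in bond order that C7-C1 has made, the share of its change in bond order that O8-H7 has made and the share of its change in bond order that C7-H7 has made, all at the transition state. Regarding position along the path, the transition state is central in both members. Where the step ends is the remaining item: the reaction energy in electronic energy between the minima at the two ends of the path at ωB97M-V/def2-TZVP//B3LYP-D3(BJ)/def2-SVP in the gas phase for the hydrogen member, 8.9 kcal/mol, is higher than that for the amino member, 7.8 kcal/mol. Which distance at the transition state goes along with the barrier in this pair?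

In this pair the lower barrier in electronic energy above the minimum at the reactant end of the path at ωB97M-V/def2-TZVP//B3LYP-D3(BJ)/def2-SVP in the gas phase goes with the longer C7-C1 distance at the transition state.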